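The bonds to be made and broken between the named atoms stand in the reaction as drawn: `FC(F)(F)C(F)(F)[CH:5]=[CH2:8].FC(F)(F)[C:7](=[O:2])[O:4][OH:3]>>FC(F)(F)C(F)(F)[C@@H:5]1[CH2:8][O:3]1.FC(F)(F)[C:7]([OH:2])=[O:4]`. As drawn, from left to right, this step is an epoxidation of an alkene by a peracid (the Prilezhaev reaction).

Three bonds form: C8-O3, C5-O3 and H3-O2. Two bonds break: O3-O4 and O3-H3. Three others join the same atoms on both sides of the arrow and change their drawn order: C8-C5 drops to a single bond, C7-O2 drops to a single bond, and O4-C7 rises to a double bond.

The alkene `[CH2:8]=[CH:5]C(F)(F)C(F)(F)F` is terminal, and its double bond joins C5 to C8. C8 is a methylene end with two hydrogens and no other group. C5 carries one hydrogen and a pentafluoroethyl group, whose difluoromethylene carbon is bonded directly to C5 and in turn bears a trifluoromethyl group.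

The peracid `[O:2]=[C:7]([O:4][OH:3])C(F)(F)F` has an open chain running from C7 through O4 and O3 to H3. C7 carries a trifluoromethyl group, a double bond to O2 and a single bond to O4. O4 and O3 are linked by the peroxide bond, and O3 is the end of the chain, with H3 as its second neighbour.

In the epoxide `FC(F)(F)C(F)(F)[C@@H:5]1[CH2:8][O:3]1`, O3 is bonded to both C5 and C8, closing a three-membered ring, and C5 keeps its pentafluoroethyl group. The acid `[O:4]=[C:7]([OH:2])C(F)(F)F` has the former H3 on O2 and has O4 as its carbonyl oxygen on C7.

Counted from the separated molecules: electronic energies, gas phase, geometries from B3LYP-D3(BJ)/def2-SVP throughout. The barrier of this step: 13.4 kcal/mol at B3LYP-D3(BJ)/def2-SVP; 24.8 kcal/mol at ωB97M-V/def2-TZVP; the move, +11.4 kcal/mol. Its class, 149 steps computed alike, has a median of +12.4 kcal/mol for that change, with eight of ten from +10.9 kcal/mol to +13.4 kcal/mol: this step lies inside that span. For a next step of this class computed alike: add the class's median to the barrier at B3LYP-D3(BJ)/def2-SVP and allow for 1.5 kcal/mol: so near the sum came to the barrier at ωB97M-V/def2-TZVP in eight of ten or more of these steps. For this step too the sum came within the allowance: 25.8 kcal/mol, 1.0 kcal/mol from its barrier at ωB97M-V/def2-TZVP.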